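Which number should I call the barrier of this step, when several are quoted for the same saddle point?

Let us start with the structures, because the question only makes sense once the step is in front of us: `COc1cccc(C[C:3]#[CH:9])c1.C[S:6][OH:4]>>COc1cccc(C[C:3](=[CH2:9])[S@@:6](C)=[O:4])c1`. On the left, C3 and C9 are the two carbons of a terminal alkyne. C9 is the end carbon and carries a hydrogen of its own, while C3 carries a methylene group, which links it to a benzene ring that also bears a methoxy group. The second molecule is small: S6 carries a methyl group and O4, and O4 carries H4. Comparing the two sides, C9-H4 and C3-S6 form, and O4-H4 breaks. The step drawn here, read from left to right, is a syn addition of a sulfenic acid to an alkyne over five centres, giving the vinyl sulfoxide.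

How high is the saddle point between these two ends? In which kind of energy is that height counted, and from which starting point? Each of the quoted numbers answers a particular version of those questions, so we take them one at a time. Our reference convention comes first: the level here is ωB97M-V/def2-TZVP//B3LYP-D3(BJ)/def2-SVP in the gas phase and the kind of energy electronic energy, save where another is named; a barrier is measured from the separated molecules.

The calculation gives a barrier of 9.4 kcal/mol at ωB97M-V/def2-TZVP//B3LYP-D3(BJ)/def2-SVP in the gas phase, in electronic energy, above the separated molecules. Next on the ladder comes a barrier of 8.3 kcal/mol at ωB97M-V/def2-TZVP//B3LYP-D3(BJ)/def2-SVP in the gas phase, in electronic energy with zero-point energy, above the separated molecules. The following rung is a barrier of 7.5 kcal/mol at ωB97M-V/def2-TZVP//B3LYP-D3(BJ)/def2-SVP in the gas phase, in enthalpy, above the separated molecules.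

The next rung is the quantity that enters the rate constant in transition state theory: the height of the transition state over the starting state once temperature and the spread of the molecules over their states are included. That quantity comes out as a barrier of 23.2 kcal/mol at ωB97M-V/def2-TZVP//B3LYP-D3(BJ)/def2-SVP in the gas phase, in free energy (harmonic, 1 atm), above the separated molecules. With the low modes handled differently, the figure is a barrier of 22.8 kcal/mol at ωB97M-V/def2-TZVP//B3LYP-D3(BJ)/def2-SVP in the gas phase, in free energy (low modes after Grimme, 1 atm), above the separated molecules. A change of standard state leads to a barrier of 21.3 kcal/mol at ωB97M-V/def2-TZVP//B3LYP-D3(BJ)/def2-SVP in the gas phase, in free energy (harmonic, 1 M), above the separated molecules. Applied to the low-mode version, that change leads to a barrier of 20.9 kcal/mol at ωB97M-V/def2-TZVP//B3LYP-D3(BJ)/def2-SVP in the gas phase, in free energy (low modes after Grimme, 1 M), above the separated molecules.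

Where else can the count begin? The two molecules also form a complex at the reactant end of the path, and that minimum is a starting point of its own. For this zero the calculation gives a barrier of 18.4 kcal/mol at ωB97M-V/def2-TZVP//B3LYP-D3(BJ)/def2-SVP in the gas phase, in electronic energy, above the complex of the two partners. Its free-energy counterpart is a barrier of 19.0 kcal/mol at ωB97M-V/def2-TZVP//B3LYP-D3(BJ)/def2-SVP in the gas phase, in free energy (harmonic, 1 M), above the complex of the two partners.

How far apart do the two zeros lie? Counted from the complex of the two partners the barrier in electronic energy at B3LYP-D3(BJ)/def2-SVP in the gas phase is 11.8 kcal/mol higher than counted from the separated molecules. One caution: in a basis of this size each partner borrows the other's basis functions once the two are close, which lowers the complex and the transition state by a few kcal/mol against the separated molecules (basis-set superposition).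

Where does the step lead? The step has a reaction energy of -16.8 kcal/mol at B3LYP-D3(BJ)/def2-SVP in the gas phase, in electronic energy, between the minima at the two ends of the path. It also has a reaction energy of -23.6 kcal/mol at ωB97M-V/def2-TZVP//B3LYP-D3(BJ)/def2-SVP in the gas phase, in electronic energy, between the minima at the two ends of the path.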